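`COC[N+:3]([BH-:6](C)C)=[CH2:1]>>COC[N:3]([B:6](C)C)[CH3:1]`

`C[BH-:6](C)[N+:3](c1cccc(Cl)c1)=[CH2:1]>>C[B:6](C)[N:3](c1cccc(Cl)c1)[CH3:1]`

Taken from left to right as drawn, the one reaction is a hydride shift from boron to carbon in the Lewis adduct of a borane and an imine and so is the other.

The single change between the two structures is the group on N3: a methoxymethyl group in the methoxymethyl member, a 3-chlorophenyl group in the 3-chlorophenyl member. On the left-hand side of each reaction stands one molecule in which a methylene carbon, C1, is double-bonded to N3, and N3 is bonded to B6, a boron with two methyl groups and the hydrogen H6. The drawing puts a plus charge on N3 and a minus charge on B6. On the right-hand side stands one neutral molecule: C1 carries the former H6 and has become a methyl group on N3, and B6 has three bonds. For both members, H6-C1 is the new bond, B6-H6 breaks, and C1-N3 drops to a single bond. The changed group stands on N3 on each side, an atom whose bond to C1 changes, and N3 links that group to both C1 and B6. In the methoxymethyl member, N3 carries the group's methylene carbon, with the oxygen and the methyl group beyond it. In the 3-chlorophenyl member, N3 carries a ring carbon, and the chlorine stands meta to that carbon.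

Lower means more negative or less positive, and a lower member is named only where the two differ by more than 1.0 kcal/mol; the four numbers rest on the structures optimised at B3LYP-D3(BJ)/def2-SVP; gas phase and electronic energy are common to the four reaction energies; either member's reaction energy is a difference between the reactant and the product, each at its lowest located minimum: right-hand side less left-hand side.

At B3LYP/def2-SVP, -37.2 kcal/mol is computed as the reaction energy of the methoxymethyl member, -38.7 kcal/mol as that of the 3-chlorophenyl member; the two differ by 1.5 kcal/mol, with the 3-chlorophenyl member the lower.

At B3LYP-D3(BJ)/def2-SVP the methoxymethyl member shows a reaction energy of -36.9 kcal/mol, the 3-chlorophenyl member one of -37.9 kcal/mol, 1.0 kcal/mol from each other: no lower member is named.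

Run the 3-chlorophenyl member's reaction forwards and the methoxymethyl member's backwards, on paper: the energy of that exchange is the 3-chlorophenyl member's reaction energy less the methoxymethyl member's.

The shifts from B3LYP/def2-SVP to B3LYP-D3(BJ)/def2-SVP are +0.3 kcal/mol (the methoxymethyl member) and +0.8 kcal/mol (the 3-chlorophenyl member); the difference was -1.5 kcal/mol and becomes -1.0 kcal/mol: a change of 0.5 kcal/mol.

For 115 pairs from 80 reactions of the class, a reaction energy shifts by 0.4 kcal/mol in the median, a difference by 0.3 kcal/mol (sizes only); eight in ten differences change by 0.6 kcal/mol at most; a lower member can be named at B3LYP/def2-SVP in 78 pairs: at B3LYP-D3(BJ)/def2-SVP the same member is lower in 73, the other in none, and the call is too close in 5; this pair was itself counted.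

Looking ahead to the next pair of this class, no correction is applied: the difference at B3LYP/def2-SVP is taken over at B3LYP-D3(BJ)/def2-SVP, and eight times out of ten that misses by 0.6 kcal/mol or less; the lower member stays the lower in 73 of 78 pairs that can be ranked; for a single reaction energy the median shift is 0.4 kcal/mol, above the difference's 0.3 kcal/mol yet under two times that; the accuracy of either level is not what these counts test.

In this pair the difference changes by 0.5 kcal/mol, within the rule's 0.6 kcal/mol; and a ranking is possible at B3LYP/def2-SVP (the 3-chlorophenyl member lower) but not at B3LYP-D3(BJ)/def2-SVP.

How often such an estimate holds was counted on some computed cases of the class; for further cases it may hold less often.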